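Start with what sits on the reacting atoms as drawn. In `C/[N+:3]([O-:4])=[N:5]/C(F)(F)F`, N3 carries a methyl group and the oxygen O4, with a formal plus charge on N3 and a formal minus charge on O4. N3 is double-bonded to N5, and N5 carries a trifluoromethyl group. In `[CH2:6]=[CH:8]OC`, the double bond runs between C8 and C6. C8 carries a methoxy group and one hydrogen, and C6 is a methylene end with two hydrogens. The reacting part of the first molecule is a chain of three atoms, O4, N3 and N5. The reacting part of the second is the pair of carbons, C8 and C6.

The product, `CO[C@@H:8]1[CH2:6][O:4][N:3](C)[N:5]1C(F)(F)F`, is a five-membered ring that reads C8, N5, N3, O4, C6 on the way round. Its two nitrogens sit side by side, and O4 links N3 to C6. The oxygen of the methoxy group stays outside the ring, on C8, and C8 now holds four different groups: hydrogen, methoxy, N5 and C6.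

Reading the two drawings against each other gives the bond changes. N5-C8 forms and O4-C6 forms. N5-N3 drops to a single bond, and C8-C6 drops to a single bond. The formal charges on N3 and O4 are absent from the drawn product.

That leaves three things open. How high is the barrier on the way to the ring? Where on the path does the transition state lie? And do the two new bonds change in one go, or one after the other?

Now to the calculated path: energies are given in electronic energy at B3LYP-D3(BJ)/def2-SVP in the gas phase, unless something else is named, and a barrier is counted from the complex of the two partners; bond orders are Wiberg bond orders in the IAO basis. The calculated transition state is the endo one, its reacting atoms forming a ring of five. What there is to look at along the way is the pair of gaps between the partners, one from N5 to C8 and one from O4 to C6. 4% into the stretch of the path in which the bonds change, the electronic energy at B3LYP-D3(BJ)/def2-SVP in the gas phase stands at 9.8 kcal/mol above the complex of the two partners; N5-C8 is 2.61 Å long (bond order 0.05), O4-C6 is 2.48 Å long (0.07).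

Next comes the top of the climb, and the question of its height. The calculation gives a barrier in electronic energy above the complex of the two partners at B3LYP-D3(BJ)/def2-SVP in the gas phase that comes to 22.1 kcal/mol. Beside it stands a barrier in electronic energy above the complex of the two partners at ωB97M-V/def2-TZVP//B3LYP-D3(BJ)/def2-SVP in the gas phase that comes to 26.9 kcal/mol.

Where does that top sit along the stretch? In the optimised path, the transition state comes at 48% of the stretch of the path in which the bonds change, and judged by how far the bond changes have come, the transition state is central.

Going on toward the product end, the same two gaps are the ones to watch, now with the ring taking shape from the five atoms named above. 75% into the stretch of the path in which the bonds change, the electronic energy at B3LYP-D3(BJ)/def2-SVP in the gas phase stands at 9.7 kcal/mol above the complex of the two partners; N5-C8 is 1.89 Å long (bond order 0.65), O4-C6 is 1.65 Å long (0.81).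

There remains the question of the two new bonds: one go, or one after the other? Along the path the bonds change in one stage. Taking each new bond on its own, N5-C8 reaches half of its change at 59% of the stretch of the path in which the bonds change, and O4-C6 reaches half of its change at 51% of that stretch.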